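`N#C[C:8]1=[C:5](C#N)[C@H:1]2[CH2:9][CH2:4][C@@H:10]1[CH:6]=[C:2]2c1ccc(Cl)cc1`

Take nothing on trust and start with what the drawing shows. C5 and C8 each carry a cyano group, and a double bond joins them. C2 carries a chlorophenyl group and is double-bonded to C6, which bears a hydrogen. C1 is bonded to C5 and C2, and C10 is bonded to C8 and C6. The methylene carbons C9 and C4 are bonded to each other and span C1 and C10 as a two-carbon bridge. The reaction as drawn is `N#C[C:8]1=[C:5](C#N)[C@H:1]2[CH2:9][CH2:4][C@@H:10]1[CH:6]=[C:2]2c1ccc(Cl)cc1>>N#C[c:8]1[c:5](C#N)[cH:1][c:2](-c2ccc(Cl)cc2)[cH:6][cH:10]1.[CH2:9]=[CH2:4]`. As drawn, from left to right, this step is a retro-Diels-Alder loss of an alkene from a bicyclooctadiene to an arene. Two bonds break, C1-C9 and C10-C4, and C9 and C4 leave as `C=C`.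

Are those two bonds equal? The forecaster reasoned that charge or radical character growing at C1 would spread over the aryl-bearing alkene and toward C5, mistaking where it would lie: resonance puts it on C6 and C8, not on C2 or C5. To the forecaster, C10 offered less of this help from its neighbours C8 and C6, but that is backwards, since only from C10 can such character spread onto C2 and its aryl group. On the forecaster's premises, C1-C9 should loosen first, with C10-C4 trailing. The forecaster thought that a single transition state would carry both bonds through in one stage. The forecaster reasoned that two sigma bonds must stretch before the new ring brings any gain, and that the cyano groups and the aryl group would lower the barrier somewhat. The transition state should be central, roughly midway between reactant and products.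

Now each of these claims can be put to the test. By bond order is meant the Wiberg bond order in the IAO basis. Barriers are counted from the minimum at the reactant end of the path; unless something else is named they are given in electronic energy, in the gas phase, at B3LYP-D3(BJ)/def2-SVP.

How long are C1-C9 and C10-C4 near the start of the stretch? 3% into the stretch of the path in which the bonds change, the electronic energy at B3LYP-D3(BJ)/def2-SVP in the gas phase stands at 7.2 kcal/mol above the minimum at the reactant end of the path; C1-C9 is 1.67 Å long (bond order 0.90), C10-C4 is 1.71 Å long (0.89).

Where on the way does the transition state stand? The transition state lies at 46% of the stretch of the path in which the bonds change.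

How high is that saddle point? One answer is a 36.7 kcal/mol barrier in electronic energy above the minimum at the reactant end of the path at ωB97M-V/def2-TZVP//B3LYP-D3(BJ)/def2-SVP in the gas phase. The path's own answer is a 30.9 kcal/mol barrier in electronic energy above the minimum at the reactant end of the path at B3LYP-D3(BJ)/def2-SVP in the gas phase. The blind forecast of 37.0 kcal/mol for the barrier in electronic energy above the minimum at the reactant end of the path at B3LYP-D3(BJ)/def2-SVP in the gas phase was 6.1 kcal/mol too high.

Do C1-C9 and C10-C4 change one after the other, or together? The blind forecast that C1-C9 would change before C10-C4 along the path does not hold: along the path C10-C4 and C1-C9 change together. C1-C9 reaches half of its change at 45% of the stretch of the path in which the bonds change, and C10-C4 reaches half of its change at 43% of that stretch.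

How far have C1-C9 and C10-C4 moved at the transition state? The blind forecast that the transition state would be central holds: the two breaking bonds have made 52% of their change in bond order at the transition state, on average: by that measure (under 40% early, over 60% late) it is central; where it lies on the way, in per cent of the stretch, is another measure.

And how many stages does the path have? The blind forecast that the path would run in one stage holds: the path has a single stage.

What of C1-C9 and C10-C4 at the next point beyond the saddle? 50% into the stretch of the path in which the bonds change, the electronic energy at B3LYP-D3(BJ)/def2-SVP in the gas phase stands at 30.6 kcal/mol above the minimum at the reactant end of the path; C1-C9 is 2.14 Å long (bond order 0.41), C10-C4 is 2.18 Å long (0.38).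

The point at 50% of that stretch is not the path's end: its energy stands 30.5 kcal/mol above the minimum at the product end of the path. Last comes a reaction energy in electronic energy between the minima at the two ends of the path at B3LYP-D3(BJ)/def2-SVP in the gas phase that comes to 0.1 kcal/mol.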